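`C1COC([C:2]#[C:1][CH2:3][O:6][CH:7]=[CH2:9])O1`

The bonds that change in this step lie in one ring of six reacting atoms at the saddle point: C2, C1, C3, O6, C7 and C9. In the reactant `C1COC([C:2]#[C:1][CH2:3][O:6][CH:7]=[CH2:9])O1` these atoms form an open chain. C2 and C1 are joined by a triple bond, C1 carries the methylene carbon C3, C3 is bound to the ether oxygen O6, and O6 carries the vinyl group made of C7 and C9. C2 also bears the dioxolane ring, a ring of five atoms that appears unchanged in `C1COC([C:2]([CH2:9][CH:7]=[O:6])=[C:1]=[CH2:3])O1`.

Reading the two structures side by side gives the list of changes. C9-C2 forms. O6-C3 breaks. C7-O6 rises to a double bond and becomes the aldehyde carbonyl, while C9-C7 drops to a single bond. C3-C1 rises to a double bond and C1-C2 drops to a double bond, so C2, C1 and C3 make up the allene unit of the product.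

The case is of interest for what it shows about the quoted number itself. How high is the barrier of this step, and how does the value depend on the level at which the energy is evaluated? On conventions, the level is B3LYP-D3(BJ)/def2-SVP in the gas phase and the energies are given in electronic energy, unless something else is named; a barrier is counted from the minimum at the reactant end of the path.

For the heights, with the saddle point and the minima on both sides kept as optimised at B3LYP-D3(BJ)/def2-SVP, the barrier in electronic energy above the minimum at the reactant end of the path in the gas phase comes to 24.7 kcal/mol at B3LYP-D3(BJ)/def2-SVP, 28.1 kcal/mol at M06-2X/6-311+G(d,p), 27.6 kcal/mol at M06-2X/6-31G(d) and 24.7 kcal/mol at PBE0-D3(BJ)/def2-TZVP.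

The reaction energies are treated in the same order of levels. The geometry's own level yields a reaction energy in electronic energy between the minima at the two ends of the path at B3LYP-D3(BJ)/def2-SVP in the gas phase that comes to -27.3 kcal/mol. A single point provides a reaction energy in electronic energy between the minima at the two ends of the path at M06-2X/6-311+G(d,p)//B3LYP-D3(BJ)/def2-SVP in the gas phase that comes to -24.4 kcal/mol. Next stands a reaction energy in electronic energy between the minima at the two ends of the path at M06-2X/6-31G(d)//B3LYP-D3(BJ)/def2-SVP in the gas phase that comes to -24.9 kcal/mol. The fourth entry is a reaction energy in electronic energy between the minima at the two ends of the path at PBE0-D3(BJ)/def2-TZVP//B3LYP-D3(BJ)/def2-SVP in the gas phase that comes to -26.3 kcal/mol.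

What remains are the shifts of the barrier against the geometry's own level. In electronic energy in the gas phase, the change from B3LYP-D3(BJ)/def2-SVP to M06-2X/6-311+G(d,p)//B3LYP-D3(BJ)/def2-SVP raises the barrier, counted from the minimum at the reactant end of the path, by 3.5 kcal/mol. In electronic energy in the gas phase, the change from B3LYP-D3(BJ)/def2-SVP to M06-2X/6-31G(d)//B3LYP-D3(BJ)/def2-SVP raises the barrier, counted from the minimum at the reactant end of the path, by 2.9 kcal/mol. In electronic energy in the gas phase, the change from B3LYP-D3(BJ)/def2-SVP to PBE0-D3(BJ)/def2-TZVP//B3LYP-D3(BJ)/def2-SVP moves the barrier, counted from the minimum at the reactant end of the path, by 0.1 kcal/mol, which counts as about the same.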